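How high is the climb when these two small molecules join into one ring? The step as drawn is `O=C(C(F)(F)F)[C:5]#[N+:1][S-:4].CCS(=O)(=O)[C:9]#[N:3]>>CCS(=O)(=O)[c:9]1[s:4][n:1][c:5](C(=O)C(F)(F)F)[n:3]1`. As drawn, from left to right, this step is a 1,3-dipolar cycloaddition of a nitrile sulfide to a nitrile. Partner A is `O=C([C:5]#[N+:1][S-:4])C(F)(F)F`, which bears N1, S4 and C5, and partner B is `CCS(=O)(=O)[C:9]#[N:3]`, which bears N3 and C9.

The product is a five-membered ring. Two bonds form, C5-N3 and S4-C9. C5-N1 and N3-C9 are triple bonds on the left and ring bonds on the right. Next to the reacting atoms, C5 carries a carbonyl group with a trifluoromethyl group on it, and C9 carries an ethylsulfonyl group. S4 has a formal negative charge and N1 a formal positive one.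

As a bench chemist, I start with the shape of the saddle point: how long are the two new bonds there? The saddle point has 2.26 Å for C5-N3 and 2.53 Å for S4-C9 at the transition state. For comparison, the path ends with C5-N3 at 1.37 Å at the product end of the path and S4-C9 at 1.74 Å.

By bond order is meant the Wiberg bond order in the IAO basis, by charge the IAO charge, at B3LYP-D3(BJ)/def2-SVP. How far has each bond come, and which of the two new ones has come further? The transition state has C5-N3 with a bond order of 0.20 at the transition state and S4-C9 with a bond order of 0.26. The two bonds that were triple show C5-N1 with a bond order of 2.17 and N3-C9 with a bond order of 2.63. C5-N3 has covered 16% of the way to its product bond order, and S4-C9 has covered 20% of the way to its product bond order. At the transition state, S4-C9 and C5-N3 are about equally far along. This is an early transition state, and the path has a single stage.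

Which partner hands over electrons on the way up? In the calculation, partner A has given up 0.15 e of charge at the transition state, and partner B has taken up 0.15 e of charge at the transition state.

Now the height of the climb. Energies are given in electronic energy at ωB97X-D/def2-TZVP//B3LYP-D3(BJ)/def2-SVP in the gas phase, unless something else is named, and a barrier is counted from the complex of the two partners. The calculation gives a barrier in electronic energy above the complex of the two partners at ωB97X-D/def2-TZVP//B3LYP-D3(BJ)/def2-SVP in the gas phase that comes to 8.1 kcal/mol.

What does it cost to bend each partner into shape? The electronic distortion energy of partner A at B3LYP-D3(BJ)/def2-SVP in the gas phase, 11.3 kcal/mol, is larger than that of partner B, 4.0 kcal/mol. Against that stands an electronic interaction energy of -17.5 kcal/mol between the two distorted partners at the transition state at B3LYP-D3(BJ)/def2-SVP in the gas phase.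

Where does the step end once the ring is closed? The calculation closes the step with a -62.0 kcal/mol reaction energy in electronic energy between the minima at the two ends of the path at ωB97X-D/def2-TZVP//B3LYP-D3(BJ)/def2-SVP in the gas phase.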